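`Clc1ccc(/[CH:7]=[S+:2]/[O-:5])cc1.c1csc([C:9]#[CH:3])c1`

A ring of five reacting atoms, C7, S2, O5, C9 and C3, stands at the saddle point of the reaction `Clc1ccc(/[CH:7]=[S+:2]/[O-:5])cc1.c1csc([C:9]#[CH:3])c1>>Clc1ccc([C@@H:7]2[S:2][O:5][C:9](c3cccs3)=[CH:3]2)cc1`. As drawn, from left to right, this step is a 1,3-dipolar cycloaddition of a sulfine (a thiocarbonyl oxide) to an alkyne. On the left, C7 carries the para-chlorophenyl group and a hydrogen and is double-bonded to S2. S2 bears a formal positive charge, and O5, bonded to it, a formal negative one. In the alkyne, C9 carries the thiophene ring and is triple-bonded to C3, the terminal carbon with its hydrogen. Two new bonds form, C7-C3 and O5-C9. C7-S2 drops to a single bond, and C3-C9 drops to a double bond.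

The saddle point and the minima on both sides were optimised at B3LYP-D3(BJ)/def2-SVP in the gas phase. The other two levels, B3LYP/def2-SVP and B3LYP-D3(BJ)/6-31G(d), are single points on those geometries. How high is the barrier of this one saddle point at each of the three levels? What does the dispersion term contribute to it, and how far does the change of basis set move it?

Barriers are counted from the separated molecules; unless something else is named they are given in electronic energy, in the gas phase, at B3LYP-D3(BJ)/def2-SVP. Two of the levels share a basis set and differ by the dispersion term. At B3LYP-D3(BJ)/def2-SVP, in electronic energy, the D3(BJ) dispersion term lowers the barrier, counted from the separated molecules, by 7.7 kcal/mol. Two of the levels keep the dispersion term and differ in basis set. Going from B3LYP-D3(BJ)/def2-SVP to B3LYP-D3(BJ)/6-31G(d)//B3LYP-D3(BJ)/def2-SVP, in electronic energy in the gas phase, moves the barrier, counted from the separated molecules, by 0.7 kcal/mol, which counts as about the same.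

Now the barriers themselves, starting from the level of the geometries. The step faces a barrier in electronic energy above the separated molecules at B3LYP-D3(BJ)/def2-SVP in the gas phase that comes to 8.0 kcal/mol. Next in the calculation stands a barrier in electronic energy above the separated molecules at B3LYP/def2-SVP//B3LYP-D3(BJ)/def2-SVP in the gas phase that comes to 15.7 kcal/mol. The third number is a barrier in electronic energy above the separated molecules at B3LYP-D3(BJ)/6-31G(d)//B3LYP-D3(BJ)/def2-SVP in the gas phase that comes to 7.3 kcal/mol.

What energy separates the two sides of the reaction at these levels? The calculation gives a reaction energy of -62.2 kcal/mol in electronic energy between the separate, relaxed molecules of the two sides at B3LYP-D3(BJ)/def2-SVP in the gas phase. Next comes a reaction energy of -54.6 kcal/mol in electronic energy between the separate, relaxed molecules of the two sides at B3LYP/def2-SVP//B3LYP-D3(BJ)/def2-SVP in the gas phase. The third value is a reaction energy of -60.9 kcal/mol in electronic energy between the separate, relaxed molecules of the two sides at B3LYP-D3(BJ)/6-31G(d)//B3LYP-D3(BJ)/def2-SVP in the gas phase. Outside that comparison, ωB97M-V/def2-TZVP, which benchmarks usually find more accurate, gives this step a barrier of 17.9 kcal/mol and a reaction energy of -53.3 kcal/mol on the same geometries.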